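Trust nothing yet; read the drawing first. `C[C:5](C)=[O+:3][O-:8].FC(F)(F)C(C[OH:6])C(F)(F)F>>C[C:5](C)([O:3][OH:8])[O:6]CC(C(F)(F)F)C(F)(F)F` One reactant has C5 carrying two methyl groups, with a double bond to O3; O3 bears the formal positive charge and is bonded to O8, which bears the formal negative charge. In the other, O6 carries H6 and sits on a methylene group, and the next carbon along bears two trifluoromethyl groups. On the right of the arrow, C5 holds O3 and O6, O8 carries the former H6, and the formal charges are gone. Two bonds form and one breaks: C5-O6 forms, O8-H6 forms, O6-H6 breaks. C5-O3 drops to a single bond. H6 passes from O6 to O8, and O6 ends up bonded to C5.

The step drawn here, read from left to right, is an addition of the O-H bond of a single water or alcohol molecule across a carbonyl oxide, computed in the gas phase.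

Before any number is accepted, its terms need fixing. Energies are given in electronic energy at B3LYP-D3(BJ)/def2-SVP in the gas phase and a barrier is counted from the complex of the two partners, unless something else is named. By bond order is meant the Wiberg bond order in the IAO basis.

Begin with the atoms that must meet: how far does O6 stand from C5, how far H6 from O8, and what order does O6-H6 have? Once 1% of the stretch of the path in which the bonds change lies behind, the electronic energy at B3LYP-D3(BJ)/def2-SVP in the gas phase has come to 6.3 kcal/mol above the complex of the two partners; C5-O6 measures 2.36 Å (bond order 0.09), O8-H6 measures 1.67 Å (0.16), O6-H6 measures 1.01 Å (0.72).

Now the summit, which no drawing can give: how high is the barrier? The calculation arrives at a barrier that comes to 10.2 kcal/mol above the complex of the two partners, in electronic energy at B3LYP-D3(BJ)/def2-SVP in the gas phase. Recomputed on the same geometry, the climb appears as a barrier that comes to 10.3 kcal/mol above the complex of the two partners, in electronic energy at ωB97M-V/def2-TZVP//B3LYP-D3(BJ)/def2-SVP in the gas phase. Where on the way does that transition state lie? The transition state is reached at 33% of the stretch of the path in which the bonds change. And how far have the bond changes come there? Judged by how far the bond changes have come at the transition state, 32% on average (under 40% early, over 60% late), the transition state is early; the per cent of the stretch says where it lies on the way, which is another measure. The path has a single stage.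

A sceptic looks next at H6, the one atom that passes from oxygen to oxygen. Do O8-H6 and O6-H6 change one after the other, or together? Along the path O8-H6 and O6-H6 change together. And at the transition state, is either of the two further along? At the transition state, O8-H6 and O6-H6 are about equally far along. Each bond deserves its own check, C5-O6 included: where along the stretch does each reach the middle of its change? C5-O6 reaches half of its change at 43% of the stretch of the path in which the bonds change; O8-H6 reaches half of its change at 38% of that stretch; O6-H6 reaches half of its change at 39% of that stretch.

Last, the bonds at the other extreme of the stretch: how long is C5-O6 by now, and what order remains in O6-H6? Once 95% of the stretch of the path in which the bonds change lies behind, the electronic energy at B3LYP-D3(BJ)/def2-SVP in the gas phase has come to 17.6 kcal/mol below the complex of the two partners; C5-O6 measures 1.48 Å (bond order 0.88), O8-H6 measures 0.98 Å (0.79), O6-H6 measures 1.82 Å (0.07).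

The path goes on beyond the point at 95% of that stretch: the energy there is still 8.6 kcal/mol above the minimum at the product end of the path. The step has a -26.2 kcal/mol reaction energy between the minima at the two ends of the path, in electronic energy at B3LYP-D3(BJ)/def2-SVP in the gas phase.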